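Two bonds have to be made in `C/[CH:2]=[CH:4]/[CH:8]=[CH:5]/CO.FC(F)[CH:9]=[O:7]>>C[C@H:2]1[CH:4]=[CH:8][C@@H:5](CO)[C@H:9](C(F)F)[O:7]1`: C5-C9 and C2-O7. No bond breaks outright. C4-C2 drops to a single bond. C5-C8 drops to a single bond, and C9-O7 drops to a single bond. C8-C4 rises to a double bond. I count the product ring as drawn: C2, C4, C8, C5, C9 and O7, six atoms. The methyl group stands on C2, the hydroxymethyl group on C5 and the difluoromethyl group on C9.

The step drawn here, read from left to right, is a hetero-Diels-Alder reaction of a diene with a heterodienophile.

Now the saddle point. There the reacting atoms form a ring of six atoms, and the shape is exo. That saddle point and the minima on both sides were optimised at B3LYP-D3(BJ)/def2-SVP. Every other level here is a single point on those structures.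

I have three questions. How high is the barrier? How far does the number differ from level to level? Where does the product lie against the reactants?

For a start, the level is B3LYP-D3(BJ)/def2-SVP in the gas phase, the energies are given in electronic energy and a barrier is counted from the separated molecules, unless something else is named.

I begin where the geometry was found. The calculation gives a 12.7 kcal/mol barrier in electronic energy above the separated molecules at B3LYP-D3(BJ)/def2-SVP in the gas phase.

Next I take the dispersion term away and keep the basis set. Here the computed climb is a 21.6 kcal/mol barrier in electronic energy above the separated molecules at B3LYP/def2-SVP//B3LYP-D3(BJ)/def2-SVP in the gas phase.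

Then I change functional and basis set at once. Here the step has a 15.9 kcal/mol barrier in electronic energy above the separated molecules at PBE0-D3(BJ)/def2-TZVP//B3LYP-D3(BJ)/def2-SVP in the gas phase.

Now the other end of the step, in the same order of levels. I begin with a reaction energy of -35.0 kcal/mol in electronic energy between the separate, relaxed molecules of the two sides at B3LYP-D3(BJ)/def2-SVP in the gas phase. Next stands a reaction energy of -25.5 kcal/mol in electronic energy between the separate, relaxed molecules of the two sides at B3LYP/def2-SVP//B3LYP-D3(BJ)/def2-SVP in the gas phase. Last comes a reaction energy of -35.3 kcal/mol in electronic energy between the separate, relaxed molecules of the two sides at PBE0-D3(BJ)/def2-TZVP//B3LYP-D3(BJ)/def2-SVP in the gas phase.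

Back to the barrier. I want each difference from the level of the geometry, with its direction, and I start with the dispersion term. At B3LYP-D3(BJ)/def2-SVP, in electronic energy, the D3(BJ) dispersion term lowers the barrier, counted from the separated molecules, by 8.9 kcal/mol. One level remains for me to set against the geometry's own. In electronic energy in the gas phase, the change from B3LYP-D3(BJ)/def2-SVP to PBE0-D3(BJ)/def2-TZVP//B3LYP-D3(BJ)/def2-SVP raises the barrier, counted from the separated molecules, by 3.2 kcal/mol.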